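`CO[C@@:7]12[CH:4]=[CH:3][C@@H:11]([O:6][C:9]1=O)[CH:1]=[C:8]2SC>>CO[c:7]1[cH:4][cH:3][cH:11][cH:1][c:8]1SC.O=[C:9]=[O:6]`

`CS[C:8]1=[CH:1][C@@H:11]2[O:6][C:9](=O)[C@@:7]1(Cl)[CH:4]=[CH:3]2>>O=[C:9]=[O:6].CS[c:8]1[c:7](Cl)[cH:4][cH:3][cH:11][cH:1]1`

The pair shown is made of two reactions of a single class: each time, from left to right as drawn, a retro-Diels-Alder loss of carbon dioxide from the bicyclic adduct of a 2-pyrone and an alkyne.

The methoxy member and the chloro member share one frame. On the left-hand side of each stands a single bicyclic molecule with bridgeheads C7 and C11. Three bridges join those two atoms: the double bond C4-C3, the double bond C8-C1 with a methylthio group on C8, and the pair C9 and O6, where C9 also carries a carbonyl oxygen. The right-hand side of each holds two molecules: carbon dioxide, built from C9, O6 and that carbonyl oxygen, and a benzene ring made of C7, C4, C3, C11, C1 and C8.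

Two bonds break, C7-C9 and C11-O6. O6-C9 rises to a double bond. C7-C4, C7-C8, C3-C11 and C11-C1 gain double-bond character, and C4-C3 and C8-C1 become bonds of the benzene ring.

The one group changed is on C7: a methoxy group in the methoxy member, a chlorine atom in the chloro member. On the left-hand side, that puts it on an atom whose bonds change, at one end of C7-C9. On the right-hand side, it stands on the ring atom C7, next to C8 and three bonds from C11.

For both members the reaction energy is taken between the separate, relaxed molecules of the two sides, right-hand side less left-hand side; the structures of reactants and products were optimised once, in the gas phase, and both media use them; the level B3LYP-D3(BJ)/def2-SVP and electronic energy are common to the four reaction energies; which member has the lower, that is the more negative, reaction energy is said only for differences above 1.0 kcal/mol.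

For the reaction energy in the gas phase the calculation returns -50.1 kcal/mol for the methoxy member and -49.8 kcal/mol for the chloro member; with a difference of 0.3 kcal/mol no lower member is named.

In a conductor-like polarizable continuum model of acetonitrile, -48.3 kcal/mol is computed as the reaction energy of the methoxy member, -46.8 kcal/mol as that of the chloro member: a difference of 1.5 kcal/mol, and the methoxy member lies lower.

The difference, the chloro member's reaction energy less the methoxy member's, is itself a reaction energy: that of a formal exchange, the chloro member's reaction run forwards and the methoxy member's run backwards.

Between the gas phase and the conductor-like model of acetonitrile the shifts in reaction energy are +1.8 kcal/mol for the methoxy member, +3.0 kcal/mol for the chloro member; that takes the difference from +0.3 kcal/mol to +1.5 kcal/mol: a change of 1.2 kcal/mol.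

Within the class (326 counted pairs from 245 reactions), signs aside, the median is 3.1 kcal/mol for a reaction energy's shift and 0.3 kcal/mol for a difference's change, and 0.5 kcal/mol bounds the change in eight pairs out of ten; for the 247 pairs that can be ranked in the gas phase, the ranking in the conductor-like model of acetonitrile is the same in 234, reversed in none and too close to call in 13; the pairs counted for the class include this pair.

If a further pair from the class is to be judged, no correction is applied: the difference in the gas phase is taken over in the conductor-like model of acetonitrile, and eight times out of ten that misses by 0.5 kcal/mol or less; of the 247 ranked pairs the ranking survives in 234; a difference changes by 0.3 kcal/mol in the median, a reaction energy on its own shifts by 3.1 kcal/mol: at least twice as much; agreement between the two settings is counted; the accuracy of the continuum model is a separate matter.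

The rule, applied to this pair, misses by 1.2 kcal/mol, outside the 0.5 kcal/mol allowed; the call is too close in the gas phase; in the conductor-like model of acetonitrile the lower reaction energy belongs to the methoxy member.

How often such an estimate holds was counted on some computed cases of the class; for further cases it may hold less often.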